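`C[C:6]#[N+:5][CH2-:4].C[C:2]#[C:8]c1ccccc1F>>C[C:6]1=[N:5][CH2:4][C:2](C)=[C:8]1c1ccccc1F`

`[CH:6]#[N+:5][CH2-:4].C[C:2]#[C:8]c1ccccc1F>>C[C:2]1=[C:8](c2ccccc2F)[CH:6]=[N:5][CH2:4]1`

The two reactions shown share their class: either one, taken from left to right as drawn, is a 1,3-dipolar cycloaddition of a nitrile ylide to an alkyne.

The single change between the two structures is the group on C6: a methyl group in the methyl member, a hydrogen atom in the hydrogen member. Each left-hand side holds two separate molecules. One is the nitrile ylide, with the atoms C6, N5 and C4 in a chain, a triple bond between carbon and nitrogen, a positive formal charge on N5 and a negative formal charge on the methylene carbon C4. The other is the alkyne of both members: C2 carries a methyl group, C8 carries an ortho-fluorophenyl ring, and C8-C2 is a triple bond. Each right-hand side holds one neutral molecule with a five-membered ring of C6, N5, C4, C2 and C8. Two bonds form, C6-C8 and C4-C2, and these close the ring. C8-C2 is a double bond on the right-hand side, the triple bond of the ylide appears there as a carbon-nitrogen double bond, and the formal charges are gone. No bond drawn on the left-hand side is missing from the right-hand side. The changed group sits directly on C6, an atom whose bonds change: on the left-hand side C6 is the ylide carbon triple-bonded to nitrogen, and on the right-hand side it is a ring carbon bonded to N5 and C8.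

A reaction energy is, for both members, the difference between the separate, relaxed molecules of the two sides, left-hand side subtracted from right-hand side; two reaction energies within 1.0 kcal/mol of each other are too close to call; otherwise the more negative one is named as the lower; the reaction energies compared are electronic ones, from the single level B3LYP-D3(BJ)/def2-SVP; the four numbers rest on the structures optimised in the gas phase.

For the reaction energy in the gas phase the calculation returns -91.1 kcal/mol for the methyl member and -89.9 kcal/mol for the hydrogen member; the difference comes to 1.2 kcal/mol, and the lower value belongs to the methyl member.

In a conductor-like polarizable continuum model of acetonitrile the reaction energy of the methyl member is -90.5 kcal/mol and that of the hydrogen member -88.9 kcal/mol: a difference of 1.6 kcal/mol, and the methyl member lies lower.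

Subtracting the methyl member's reaction energy from the hydrogen member's gives the energy of a formal exchange: the hydrogen member's reaction forwards, the methyl member's backwards.

On going from the gas phase to the conductor-like model of acetonitrile the reaction energy of the methyl member shifts by +0.6 kcal/mol, the one of the hydrogen member by +1.0 kcal/mol; the difference between the two changes by 0.4 kcal/mol, from +1.2 kcal/mol to +1.6 kcal/mol.

In this class, where 175 pairs of 187 reactions are counted, the median sizes are 1.0 kcal/mol for the shift of a reaction energy and 0.3 kcal/mol for the change of a difference; in eight pairs out of ten the change stays at 0.6 kcal/mol or less; for the 99 pairs that can be ranked in the gas phase, the ranking in the conductor-like model of acetonitrile is the same in 87, reversed in none and too close to call in 12; that count includes this pair.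

In the case of one more pair from this class, take the difference in the conductor-like model of acetonitrile to be its value in the gas phase: within 0.6 kcal/mol of that value eight times out of ten; of the 99 ranked pairs the ranking survives in 87; the 0.3 kcal/mol of a difference compares with 1.0 kcal/mol for a reaction energy on its own: at least double; agreement between the two settings is counted; the accuracy of the continuum model is a separate matter.

The rule, applied to this pair, misses by 0.4 kcal/mol, within the 0.6 kcal/mol allowed; in the gas phase as in the conductor-like model of acetonitrile, the lower reaction energy belongs to the methyl member.

How often such an estimate holds was counted on some computed cases of the class; for further cases it may hold less often.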